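The forecaster thought of a large release of energy on seeing `Fc1cccc([C:8]#[N+:1][O-:7])c1.CS[C:6]#[C:2]C>>CS[c:6]1[c:8](-c2cccc(F)c2)[n:1][o:7][c:2]1C`. As drawn, from left to right, this step is a 1,3-dipolar cycloaddition of a nitrile oxide to an alkyne. Partner A is `[O-:7][N+:1]#[C:8]c1cccc(F)c1`, which bears N1, O7 and C8, and partner B is `C[C:2]#[C:6]SC`, which bears C2 and C6.

On the drawing, C8 carries the fluorinated benzene ring, C6 carries the methylthio group and C2 carries a methyl group. C8 is triply bonded to N1 and C6 is triply bonded to C2, and both of these links end up as ring bonds. Two bonds form, C8-C6 and O7-C2, and they close a ring of five atoms: O7, N1, C8, C6 and C2.

The forecaster judged C8 to be the electrophilic end of the dipole and O7 the more nucleophilic end. It reasoned that the sulfur on C6 would push electron density toward C2. The forecaster concluded that the electronic pairing of C8 with C6 and O7 with C2 would be less than ideal at both ends. The barrier should then stand somewhat above that of a well-matched pair of partners. The forecaster reasoned that carbon-carbon bonding would be the leading interaction. It argued that the sulfur could stabilise developing charge at C6. C8-C6 should therefore be the shorter of the two forming bonds at the transition state, and O7-C2 should lag behind it. The forecaster expected an early transition state because the energy released would be large. Both forming bonds should still be long there.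

Now the calculation. Energies are given in electronic energy at ωB97M-V/def2-TZVP//B3LYP-D3(BJ)/def2-SVP in the gas phase and a barrier is counted from the complex of the two partners, unless something else is named. A synthetic chemist first wants to know what it costs to bring the two partners into position. Here the 17.2 kcal/mol of electronic energy to distort partner A, the 8.6 kcal/mol of electronic energy to distort partner B and the electronic interaction energy of -15.3 kcal/mol between them add up to the barrier of 10.5 kcal/mol in electronic energy above the separated molecules at B3LYP-D3(BJ)/def2-SVP in the gas phase. Beside it stands a barrier of 16.7 kcal/mol above the complex of the two partners, in electronic energy at B3LYP-D3(BJ)/def2-SVP in the gas phase. Keep basis-set superposition in mind: with a double-zeta basis, partners that sit close use each other's basis functions, so the complex and the saddle point both come out a few kcal/mol too low relative to the separated molecules. The surroundings come next, and going from the gas phase to the SMD (solvation model based on density) continuum model of toluene at B3LYP-D3(BJ)/def2-SVP, in electronic energy, raises the barrier, counted from the separated molecules, by 2.1 kcal/mol. In a further medium, going from the gas phase to the SMD (solvation model based on density) continuum model of acetonitrile at B3LYP-D3(BJ)/def2-SVP, in electronic energy, raises the barrier, counted from the separated molecules, by 2.4 kcal/mol. That leaves the height of the saddle point for the step as drawn: a barrier of 18.7 kcal/mol above the complex of the two partners, in electronic energy at ωB97M-V/def2-TZVP//B3LYP-D3(BJ)/def2-SVP in the gas phase. The blind forecast of 14.5 kcal/mol for the barrier in electronic energy above the complex of the two partners at ωB97M-V/def2-TZVP//B3LYP-D3(BJ)/def2-SVP in the gas phase proved 4.2 kcal/mol too low.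

Next come the two new bonds at the saddle point, starting with the carbon pair. The optimised structure has a C8-C6 distance of 2.28 Å at the transition state. The forecast of 2.20 Å for C8-C6 proved 0.08 Å too short, which counts as a hit. On the oxygen side, the same structure carries an O7-C2 distance of 2.28 Å. The forecast of 2.40 Å for O7-C2 proved 0.12 Å too long, which counts as a hit. The same two bonds then show a C8-C6 distance of 1.45 Å at the product end of the path and an O7-C2 distance of 1.34 Å. For the step as a whole, the calculation has a -80.8 kcal/mol reaction energy between the minima at the two ends of the path, in electronic energy at ωB97M-V/def2-TZVP//B3LYP-D3(BJ)/def2-SVP in the gas phase.

That covers the geometry and the energy, and the question left is how much bonding those distances carry. The bond orders are of Wiberg's kind, in the IAO basis and the charges are IAO charges, at B3LYP-D3(BJ)/def2-SVP. The saddle point has a bond order of 0.24 for C8-C6 at the transition state and a bond order of 0.20 for O7-C2. Inside the partners, it keeps a bond order of 1.41 for N1-O7, a bond order of 2.10 for C8-N1 and a bond order of 2.46 for C6-C2. Along the path the bonds change in one stage. C8-C6 and O7-C2 are about equally far along at the transition state. On average the two forming bonds stand at 19% of their change in bond order at the transition state. The blind forecast that the transition state would be early holds: the saddle point is early.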